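`c1ccc([C:2]#[N+:5][S-:3])cc1.C1CC([CH:9]=[CH2:8])C1`

Start with the groups, before anything happens. In the left-hand molecule a phenyl ring sits on C2, and C2 is tied to N5, which carries S3 at the end of the chain. As drawn, N5 bears a plus charge and S3 a minus charge. In the other molecule a cyclobutyl ring sits on C9, and its neighbour C8 is a methylene end with no group on it. Here is the whole step as drawn: `c1ccc([C:2]#[N+:5][S-:3])cc1.C1CC([CH:9]=[CH2:8])C1>>c1ccc([C:2]2=[N:5][S:3][C@@H:9](C3CCC3)[CH2:8]2)cc1`

As drawn, from left to right, this step is a 1,3-dipolar cycloaddition of a nitrile sulfide to an alkene.

So what do you read off those structures? Two bonds form, C2-C8 and S3-C9. Now look at C8-C9: it drops to a single bond. C2-N5 is drawn triple on the left and double on the right. C2, N5, S3, C9 and C8 end up in one ring of five atoms, with the phenyl ring still on C2 and the cyclobutyl ring still on C9.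

Where do the structures come from? The saddle point and the minima on both sides were optimised at B3LYP-D3(BJ)/def2-SVP, and every other level you meet today is a single point on those same structures. That leaves two open questions for you. How high is the barrier at each level? And what does the reaction energy come to at each level?

Before any number, one convention: unless something else is named, barriers are counted from the separated molecules and given in electronic energy, in the gas phase, at B3LYP-D3(BJ)/def2-SVP.

Begin with the level that found the structures, which gives a barrier of 3.3 kcal/mol above the separated molecules, in electronic energy at B3LYP-D3(BJ)/def2-SVP in the gas phase. Now take the other levels one by one. The single point with B3LYP/6-31G(d) comes next, and you read off a barrier of 12.5 kcal/mol above the separated molecules, in electronic energy at B3LYP/6-31G(d)//B3LYP-D3(BJ)/def2-SVP in the gas phase. What about M06-2X/6-311+G(d,p)? There you have a barrier of 8.3 kcal/mol above the separated molecules, in electronic energy at M06-2X/6-311+G(d,p)//B3LYP-D3(BJ)/def2-SVP in the gas phase. And ωB97X-D/def2-SVP? The last single point brings a barrier of 7.3 kcal/mol above the separated molecules, in electronic energy at ωB97X-D/def2-SVP//B3LYP-D3(BJ)/def2-SVP in the gas phase.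

Now the other end of the step, the ring as drawn against the two starting molecules. The level of the geometry gives a reaction energy that comes to -46.9 kcal/mol between the separate, relaxed molecules of the two sides, in electronic energy at B3LYP-D3(BJ)/def2-SVP in the gas phase. Keep the same order of levels, and the next entry is a reaction energy that comes to -36.5 kcal/mol between the separate, relaxed molecules of the two sides, in electronic energy at B3LYP/6-31G(d)//B3LYP-D3(BJ)/def2-SVP in the gas phase. After it stands a reaction energy that comes to -49.4 kcal/mol between the separate, relaxed molecules of the two sides, in electronic energy at M06-2X/6-311+G(d,p)//B3LYP-D3(BJ)/def2-SVP in the gas phase. The last of the four is a reaction energy that comes to -53.9 kcal/mol between the separate, relaxed molecules of the two sides, in electronic energy at ωB97X-D/def2-SVP//B3LYP-D3(BJ)/def2-SVP in the gas phase.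

Back to the barrier, then, and to the distance between levels, which is the thing you are here to learn. How far does the saddle point's energy differ from one level to the next? Go through them in the same order. With B3LYP-D3(BJ)/def2-SVP as the reference, B3LYP/6-31G(d)//B3LYP-D3(BJ)/def2-SVP gives a barrier, counted from the separated molecules, that is 9.2 kcal/mol higher, in electronic energy in the gas phase. Take the next level along. With B3LYP-D3(BJ)/def2-SVP as the reference, M06-2X/6-311+G(d,p)//B3LYP-D3(BJ)/def2-SVP gives a barrier, counted from the separated molecules, that is 5.0 kcal/mol higher, in electronic energy in the gas phase. That leaves one level to set against the reference. With B3LYP-D3(BJ)/def2-SVP as the reference, ωB97X-D/def2-SVP//B3LYP-D3(BJ)/def2-SVP gives a barrier, counted from the separated molecules, that is 4.0 kcal/mol higher, in electronic energy in the gas phase.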